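`[CH2:3]=[NH+:5][CH2-:1].CN(C)[CH:2]=[CH2:9]`

Two new bonds have to be made, C3-C9 and C1-C2, and the drawn reaction shows where they go: `[CH2:3]=[NH+:5][CH2-:1].CN(C)[CH:2]=[CH2:9]>>CN(C)[C@@H:2]1[CH2:1][NH:5][CH2:3][CH2:9]1`. C3 and C1 are the two carbon ends of the ylide, with N5 between them. C2 carries the dimethylamino group, and C9 is the methylene end of the alkene. Nothing has to break outright: C3-N5 drops to a single bond, and C9-C2 drops to a single bond. In the product as drawn, C1, C2, C9, C3 and N5 make up a ring of five atoms, with the dimethylamino group on C2. As drawn, from left to right, this step is a 1,3-dipolar cycloaddition of an azomethine ylide to an alkene.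

When I read a barrier in a paper, my first question is which level stands behind it. Here the saddle point and the minima on both sides were optimised at B3LYP-D3(BJ)/def2-SVP in gas phase. At that saddle point the reacting atoms form a ring of five atoms, and the shape is endo. Every other level here is a single point on those structures. Two questions are open. How high is the barrier at each level? And how far does each number lie from the one at the geometry's own level?

Unless something else is named, an energy here is an electronic energy at B3LYP-D3(BJ)/def2-SVP in the gas phase and a barrier is counted from the separated molecules. The calculation starts us off with a barrier of 4.2 kcal/mol at B3LYP-D3(BJ)/def2-SVP in the gas phase, in electronic energy, above the separated molecules. A new basis set under the same functional brings a barrier of 2.4 kcal/mol at B3LYP-D3(BJ)/6-31G(d)//B3LYP-D3(BJ)/def2-SVP in the gas phase, in electronic energy, above the separated molecules. Taking a second functional on that basis set gives a barrier of 2.4 kcal/mol at M06-2X/6-31G(d)//B3LYP-D3(BJ)/def2-SVP in the gas phase, in electronic energy, above the separated molecules. A third functional, on the basis set of the geometry's own level, yields a barrier of 5.6 kcal/mol at ωB97X-D/def2-SVP//B3LYP-D3(BJ)/def2-SVP in the gas phase, in electronic energy, above the separated molecules. That third functional with one last basis set comes to a barrier of 7.4 kcal/mol at ωB97X-D/def2-TZVP//B3LYP-D3(BJ)/def2-SVP in the gas phase, in electronic energy, above the separated molecules.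

Now the reaction energies, level by level in the same order. The step starts out with a -58.8 kcal/mol reaction energy at B3LYP-D3(BJ)/def2-SVP in the gas phase, in electronic energy, between the separate, relaxed molecules of the two sides. The new basis set brings a -64.8 kcal/mol reaction energy at B3LYP-D3(BJ)/6-31G(d)//B3LYP-D3(BJ)/def2-SVP in the gas phase, in electronic energy, between the separate, relaxed molecules of the two sides. For the second functional the calculation has a -73.2 kcal/mol reaction energy at M06-2X/6-31G(d)//B3LYP-D3(BJ)/def2-SVP in the gas phase, in electronic energy, between the separate, relaxed molecules of the two sides. The third functional shows a -69.0 kcal/mol reaction energy at ωB97X-D/def2-SVP//B3LYP-D3(BJ)/def2-SVP in the gas phase, in electronic energy, between the separate, relaxed molecules of the two sides. With the last basis set the step comes to a -64.2 kcal/mol reaction energy at ωB97X-D/def2-TZVP//B3LYP-D3(BJ)/def2-SVP in the gas phase, in electronic energy, between the separate, relaxed molecules of the two sides.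

That leaves the second question, the distance of each barrier from the geometry's own level. For the new basis set, from B3LYP-D3(BJ)/def2-SVP to B3LYP-D3(BJ)/6-31G(d)//B3LYP-D3(BJ)/def2-SVP the barrier, counted from the separated molecules, falls by 1.8 kcal/mol; both barriers are in electronic energy in the gas phase. For the second functional, from B3LYP-D3(BJ)/def2-SVP to M06-2X/6-31G(d)//B3LYP-D3(BJ)/def2-SVP the barrier, counted from the separated molecules, falls by 1.8 kcal/mol; both barriers are in electronic energy in the gas phase. For the third functional, from B3LYP-D3(BJ)/def2-SVP to ωB97X-D/def2-SVP//B3LYP-D3(BJ)/def2-SVP the barrier, counted from the separated molecules, rises by 1.4 kcal/mol; both barriers are in electronic energy in the gas phase. And for the last basis set, from B3LYP-D3(BJ)/def2-SVP to ωB97X-D/def2-TZVP//B3LYP-D3(BJ)/def2-SVP the barrier, counted from the separated molecules, rises by 3.2 kcal/mol; both barriers are in electronic energy in the gas phase.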